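`C[N+:6]([B-:4](F)(F)[CH2:2][C:9](c1ccco1)=[CH2:8])=[CH2:5]>>C[N:6]([B:4](F)F)[CH2:5][CH2:8][C:9](c1ccco1)=[CH2:2]`

`C[N+:6]([B-:4](F)(F)[CH2:2][C:9](C#N)=[CH2:8])=[CH2:5]>>C[N:6]([B:4](F)F)[CH2:5][CH2:8][C:9](C#N)=[CH2:2]`

The two reactions drawn here belong to one class: read from left to right, each is a transfer of the allyl group from boron to the imine carbon within the adduct of an allylborane with an imine, over a ring of six, giving an aminoborane.

The single change between the two structures is the group on C9: a 2-furyl group in the 2-furyl member, a cyano group in the cyano member. The 2-furyl group is a ring of five atoms with one oxygen, joined to C9 through the ring carbon next to that oxygen; the cyano group is a carbon triple-bonded to a nitrogen. Everything else in the drawings is identical. Each reactant carries two formal charges, plus on N6 and minus on B4. N6 has a methyl group, a double bond to the methylene C5 and a single bond to B4. B4 holds two fluorines and the allyl group through C2; from C2 the chain runs to C9, which is double-bonded to the terminal methylene C8. In both members, C8-C5 forms and C2-B4 breaks. In the same step, C8-C9 drops to a single bond, C9-C2 rises to a double bond and N6-C5 drops to a single bond. The changed group sits on C9, a member of the ring of six. C9 keeps both its carbon neighbours, and those neighbours, C8 and C2, are the carbons where the new bond forms and the old one breaks. Each product is a neutral aminoborane: N6 carries the methyl group, B4 with its two fluorines, and the chain through C5 and C8 to C9, where the group stands beside the terminal methylene C2.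

No lower barrier is named where the two lie within 1.0 kcal/mol; the kind of energy and the medium stay the same throughout: electronic energy, in the gas phase; for either member a barrier is the height above the reactant at its lowest located minimum; no structure is optimised anew for either level: the geometries are those of B3LYP-D3(BJ)/def2-SVP.

At B3LYP-D3(BJ)/def2-SVP one finds a barrier of 3.3 kcal/mol for the 2-furyl member and of 10.4 kcal/mol for the cyano member; the 2-furyl member's is the lower by 7.1 kcal/mol.

The 2-furyl member comes to a barrier of 7.0 kcal/mol at ωB97M-V/def2-TZVP, the cyano member to one of 15.0 kcal/mol; between the two lies a gap of 8.0 kcal/mol, the 2-furyl member being the lower.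

Between B3LYP-D3(BJ)/def2-SVP and ωB97M-V/def2-TZVP the two barriers move by +3.7 kcal/mol (the 2-furyl member) and +4.6 kcal/mol (the cyano member); the gap between the two, counted as the cyano member's barrier less the 2-furyl member's, changes from +7.1 kcal/mol to +8.0 kcal/mol, by 0.9 kcal/mol.

With 182 pairs of 134 reactions of this class counted, by size, the median move is 4.0 kcal/mol for a barrier and 0.5 kcal/mol for a gap, and eight gaps of ten move by 0.9 kcal/mol or less; 117 of the pairs have a gap that is called at B3LYP-D3(BJ)/def2-SVP: at ωB97M-V/def2-TZVP the order is kept in 112 of these, turned round in none and too close to call in 5; the class's count takes in this pair too.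

When a further pair of the class is taken up, the gap at B3LYP-D3(BJ)/def2-SVP carries over to ωB97M-V/def2-TZVP as it is, within 0.9 kcal/mol in eight cases of ten; a barrier by itself moves by 4.0 kcal/mol in the median, at least twice as far as a gap (0.5 kcal/mol); the 0.9 kcal/mol comes from the spread of the gaps' moves and says nothing of the error of either level.

With 0.9 kcal/mol, the move of this pair's gap lies within the allowance of 0.9 kcal/mol; and the order stands: the lower barrier is the 2-furyl member's at B3LYP-D3(BJ)/def2-SVP and at ωB97M-V/def2-TZVP.

How often such an estimate holds was counted on some computed cases of the class; for further cases it may hold less often.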